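In `C[N+:5](=[CH2:8])[N-:6]C(=O)C(F)(F)F` the methylene carbon C8 is doubly bonded to N5, and N5 carries a methyl group and the formal positive charge. The neighbouring N6 carries the formal negative charge and a trifluoroacetyl group. The three atoms C8, N5 and N6 make up the dipole, with C8 and N6 as its two ends. In `O=[N+]([O-])[CH:4]=[CH2:7]` the nitro group stands on C4, and C7 is the unsubstituted methylene end of the double bond.

Each end of the dipole must bond to one carbon of the alkene, and this can happen in two ways. One connection is `C[N+:5](=[CH2:8])[N-:6]C(=O)C(F)(F)F.O=[N+]([O-])[CH:4]=[CH2:7]>>C[N:5]1[CH2:8][CH2:7][C@H:4]([N+](=O)[O-])[N:6]1C(=O)C(F)(F)F`: C8-C7 and N6-C4 form, and C4 ends up bonded to N6. The other is `C[N+:5](=[CH2:8])[N-:6]C(=O)C(F)(F)F.O=[N+]([O-])[CH:4]=[CH2:7]>>C[N:5]1[CH2:8][C@@H:4]([N+](=O)[O-])[CH2:7][N:6]1C(=O)C(F)(F)F`: C8-C4 and N6-C7 form, and C4 ends up bonded to C8. In both connections C8-N5 drops to a single bond and C4-C7 drops to a single bond. Both connections give a five-membered ring. Each can run through an endo or an exo transition state, with the nitro group as the reference group. That makes four paths: the endo and the exo substituted carbon at nitrogen path, and the endo and the exo substituted carbon at carbon path.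

The forecaster reasoned that the trifluoroacetyl group would pull density from N6, and so mistook C8 for the nucleophilic end of the dipole, which in an azomethine imine such as this is the terminal nitrogen, N6. It reasoned that C7 would be the electrophilic site of the alkene because attack there should place negative charge on C4 beside the nitro group. From its mistaken premise about C8, the forecaster judged that both new bonds of the other connection would be mismatched. It expected that the two paths with C4 on N6 would have lower barriers than the two with C4 on C8. The forecaster expected that endo would be lower than exo with C4 on N6 because the nitro oxygens would lie near the cationic N5. The forecaster expected that exo would be lower than endo with C4 on C8 because the nitro group would meet repulsion from the trifluoroacetyl end.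

Here the level is ωB97M-V/def2-TZVP//B3LYP-D3(BJ)/def2-SVP in the gas phase, energies are told in electronic energy and a barrier is measured from the separated molecules, save where something else is named. The blind forecast that the barriers would rise in the order the endo substituted carbon at nitrogen path, the exo substituted carbon at nitrogen path, the exo substituted carbon at carbon path and the endo substituted carbon at carbon path does not hold: in rising order of the barrier in electronic energy above the separated molecules at ωB97M-V/def2-TZVP//B3LYP-D3(BJ)/def2-SVP in the gas phase: the endo substituted carbon at carbon path, 4.7 kcal/mol; the exo substituted carbon at carbon path, 6.5 kcal/mol; the exo substituted carbon at nitrogen path, 9.5 kcal/mol, and the endo substituted carbon at nitrogen path, 10.0 kcal/mol, about the same.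

The endo substituted carbon at carbon path is favoured over the exo substituted carbon at carbon path, of the paths computed. For that pair, the barrier in electronic energy above the separated molecules at ωB97M-V/def2-TZVP//B3LYP-D3(BJ)/def2-SVP in the gas phase of the exo substituted carbon at carbon path lies 1.8 kcal/mol above that of the endo substituted carbon at carbon path. Across the fork, the barrier in electronic energy above the separated molecules at ωB97M-V/def2-TZVP//B3LYP-D3(BJ)/def2-SVP in the gas phase of the exo substituted carbon at nitrogen path lies 4.8 kcal/mol above that of the endo substituted carbon at carbon path. The four paths span a range of 5.3 kcal/mol between the lowest and the highest value of the barrier in electronic energy above the separated molecules at ωB97M-V/def2-TZVP//B3LYP-D3(BJ)/def2-SVP in the gas phase in the series.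

Next come the transition states themselves. For these, by bond order is meant the Wiberg bond order in the IAO basis, by charge the IAO charge, at B3LYP-D3(BJ)/def2-SVP. The transition state is early in all four paths. For the pair joining C4 to C8, on average the two forming bonds stand at 31% of their change in bond order at the transition state of the endo substituted carbon at carbon path, and on average the two forming bonds stand at 32% of their change in bond order at the transition state of the exo substituted carbon at carbon path. For the pair joining C4 to N6, on average the two forming bonds stand at 34% of their change in bond order at the transition state of the endo substituted carbon at nitrogen path, and on average the two forming bonds stand at 31% of their change in bond order at the transition state of the exo substituted carbon at nitrogen path. The two forming bonds of each path can also be set against each other: in rising order of the synchronicity at the transition state: the exo substituted carbon at nitrogen path, 0.69, and the endo substituted carbon at nitrogen path, 0.70, about the same; the endo substituted carbon at carbon path, 0.83, and the exo substituted carbon at carbon path, 0.84, about the same. On the paths joining C4 to N6 the two bonds can be told apart: at the transition state of the endo substituted carbon at nitrogen path, N6-C4 is less advanced than C8-C7, and at the transition state of the exo substituted carbon at nitrogen path, C8-C7 is further along than N6-C4.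

Charges give a further view of the same transition states, beginning with the alkene carbons. The endo substituted carbon at nitrogen path has -0.30 e on C7 at the transition state of the endo substituted carbon at nitrogen path and -0.06 e on C4. The endo substituted carbon at carbon path has -0.17 e on C4 at the transition state of the endo substituted carbon at carbon path and -0.20 e on C7. At the nitrogen end of the dipole, the calculation places -0.26 e on N6, beside -0.27 e on N6 at the transition state of the exo substituted carbon at carbon path. The two remaining paths come to -0.29 e on N6 at the transition state of the endo substituted carbon at nitrogen path and -0.30 e on N6 at the transition state of the exo substituted carbon at nitrogen path.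

Does the charge on N6 at the transition state go along with the barrier?

Among the four paths, in every pair that differs in both, the lower barrier in electronic energy above the separated molecules at ωB97M-V/def2-TZVP//B3LYP-D3(BJ)/def2-SVP in the gas phase goes with the less negative charge on N6 at the transition state; in two further pairs the barrier differs though that charge does not.

Next come the reaction energies. In rising order of the reaction energy in electronic energy between the separate, relaxed molecules of the two sides at ωB97M-V/def2-TZVP//B3LYP-D3(BJ)/def2-SVP in the gas phase: the endo substituted carbon at nitrogen path, -48.3 kcal/mol, and the exo substituted carbon at nitrogen path, -48.3 kcal/mol, about the same; the endo substituted carbon at carbon path, -47.1 kcal/mol, and the exo substituted carbon at carbon path, -47.1 kcal/mol, about the same.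

Does the reaction energy go along with the barrier here?

Among the four paths, in every pair that differs in both, the lower barrier in electronic energy above the separated molecules at ωB97M-V/def2-TZVP//B3LYP-D3(BJ)/def2-SVP in the gas phase goes with the higher reaction energy between the separate, relaxed molecules of the two sides; in one further pair the barrier differs though the reaction energy does not.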